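`C[C:5](=[CH2:9])[C:7](F)=[CH2:1].C[CH:8]=[O:2]`

The question: what does a cyclopropyl group in place of a methyl group on the carbonyl carbon C8 do to the cycloaddition of a fluorinated diene with an aldehyde?

The diene `[CH2:9]=[C:5](C)[C:7](=[CH2:1])F` is the same in both members: C5 carries a methyl group, C7 carries fluorine, and C9 and C1 are its two methylene ends. The partner is `C[CH:8]=[O:2]` in the methyl member and `[O:2]=[CH:8]C1CC1` in the cyclopropyl member, each with the varied group on C8 and with the carbonyl oxygen O2. In the cyclopropyl member the whole reaction is `C[C:5](=[CH2:9])[C:7](F)=[CH2:1].C1CC1[CH:8]=[O:2]>>C[C:5]1=[C:7](F)[CH2:1][C@H:8](C2CC2)[O:2][CH2:9]1`. C1-C8 forms, C9-O2 forms, and a ring of six atoms closes, holding C5, C7, C1, C8, O2 and C9. C7-C5 rises to a double bond. C1-C7 drops to a single bond, C5-C9 drops to a single bond, and C8-O2 drops to a single bond. The varied group sits directly on C8, an atom that gains a bond, and next to O2, which gains one too.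

Two things are open. How high is the barrier in each member? And at the transition state, where the reacting atoms form a ring of six in an endo arrangement in both members, how far have the new bonds come, and what charge sits on the atoms they join?

Now the barrier. Energies are given in electronic energy at ωB97M-V/def2-TZVP//B3LYP-D3(BJ)/def2-SVP in the gas phase, unless something else is named, and a barrier is counted from the separated molecules. For this pair of reactions, from the methyl member to the cyclopropyl member the barrier in electronic energy above the separated molecules at ωB97M-V/def2-TZVP//B3LYP-D3(BJ)/def2-SVP in the gas phase goes up by 1.9 kcal/mol, from 26.0 kcal/mol to 27.9 kcal/mol.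

The bond to ask about now is C1-C8, the new bond at the carbon bearing the varied group. Then comes C9-O2, at the other end of the new ring. How evenly do the two change? For these quantities, by bond order is meant the Wiberg bond order in the IAO basis, by charge the IAO charge, at B3LYP-D3(BJ)/def2-SVP. Looking at the two saddle points side by side, the two members are about the same in the mean share of their change in bond order that the two forming bonds have made, the charge on C1, the charge on C9, the charge on C8, the charge on O2 and the synchronicity, all at the transition state. As for the place on the path, the transition state is central in both members.

The step ends in the ring, with fluorine on C7 and the varied group on C8. For this end point, the reaction energy in electronic energy between the separate, relaxed molecules of the two sides at ωB97M-V/def2-TZVP//B3LYP-D3(BJ)/def2-SVP in the gas phase for the cyclopropyl member, -25.0 kcal/mol, is higher than that for the methyl member, -27.7 kcal/mol.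

Beside the first comparison of barriers stands a second one: the barrier in electronic energy above the separated molecules at B3LYP-D3(BJ)/def2-SVP in the gas phase for the cyclopropyl member, 22.9 kcal/mol, is higher than that for the methyl member, 20.3 kcal/mol.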